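Between `N#CC[C:6]#[N+:1][S-:7]` and `C[C:9](C)=[N:2]C(F)(F)F`, two new bonds have to be made, each reaching from an end of the dipole, C6 or S7, to an atom of the carbon-nitrogen double bond, C9 or N2. No bond is drawn as broken outright: the triple bond C6-N1 appears as a double bond in the ring, and C9-N2 drops to a single bond. The substituents stay as they are: C6 carries the methylene group with its cyano group, C9 its two methyl groups and N2 its trifluoromethyl group.

The fork lies in which end of the dipole meets which atom. One pairing joins C6 to C9 and S7 to N2: `N#CC[C:6]#[N+:1][S-:7].C[C:9](C)=[N:2]C(F)(F)F>>C[C:9]1(C)[C:6](CC#N)=[N:1][S:7][N:2]1C(F)(F)F`. The carbon to dipole carbon path: this way round is one of two ways in which these two partners could add; calculation alone does not settle which way such partners take in an experiment. The other pairing, the carbon to dipole sulfur path, joins C6 to N2 and S7 to C9: `N#CC[C:6]#[N+:1][S-:7].C[C:9](C)=[N:2]C(F)(F)F>>C[C:9]1(C)[S:7][N:1]=[C:6](CC#N)[N:2]1C(F)(F)F`.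

Each product is drawn with a five-membered ring. In `CC1(C)C(CC#N)=NSN1C(F)(F)F` the sulfur stands between two nitrogens and the ring holds a new carbon-carbon bond; in `CC1(C)SN=C(CC#N)N1C(F)(F)F` the sulfur is bonded to one nitrogen and to the carbon with the two methyl groups, and the carbon with the methylene group stands between two nitrogens.

Three things are open. How long are the new bonds at each transition state, and how far have they come? How high is each barrier? And what sets the two transition states apart?

By bond order is meant the Wiberg bond order in the IAO basis, at B3LYP-D3(BJ)/def2-SVP. The optimised structure for the C6-C9 pairing has lengths of 2.11 Å for C6-C9 and 2.56 Å for S7-N2 at the transition state of the carbon to dipole carbon path. On average the two forming bonds stand at 34% of their change in bond order. The C6-N2 pairing comes to lengths of 2.07 Å for C6-N2 and 2.70 Å for S7-C9 at the transition state of the carbon to dipole sulfur path. On average the two forming bonds stand at 29% of their change in bond order.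

Both saddle points now stand, each with its own pair of distances, and the next question is the energy of each. The level here is ωB97M-V/def2-TZVP//B3LYP-D3(BJ)/def2-SVP in the gas phase and the kind of energy electronic energy, save where another is named; a barrier is measured from the separated molecules. In the calculation, from the carbon to dipole sulfur path to the carbon to dipole carbon path the barrier in electronic energy above the separated molecules at ωB97M-V/def2-TZVP//B3LYP-D3(BJ)/def2-SVP in the gas phase goes up by 12.2 kcal/mol, from 2.2 kcal/mol to 14.4 kcal/mol. The carbon to dipole sulfur path is favoured over the carbon to dipole carbon path, of the paths computed.

What sets the two saddle points apart? Does the progress of the forming bonds separate them? The mean share of their change in bond order that the two forming bonds have made at the transition state of the carbon to dipole sulfur path, 29%, and that at the transition state of the carbon to dipole carbon path, 34%, are about the same. Where do they stand along their paths? In the calculation, the transition state is early in both paths. How evenly do the new bonds form? The synchronicity at the transition state of the carbon to dipole sulfur path, 1.00, is larger than that at the transition state of the carbon to dipole carbon path, 0.85. Bond by bond, S7-C9 and C6-N2 are about equally far along at the transition state of the carbon to dipole sulfur path.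

Turning from the saddle points to the two rings, the reaction energy in electronic energy between the separate, relaxed molecules of the two sides at ωB97M-V/def2-TZVP//B3LYP-D3(BJ)/def2-SVP in the gas phase on the carbon to dipole carbon path, -39.8 kcal/mol, is higher than that on the carbon to dipole sulfur path, -47.6 kcal/mol. One further comparison of the same two saddle points remains: the barrier in electronic energy above the separated molecules at B3LYP-D3(BJ)/def2-SVP in the gas phase on the carbon to dipole carbon path, 8.7 kcal/mol, is higher than that on the carbon to dipole sulfur path, -2.9 kcal/mol.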